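The forecaster saw the structures, the bonds that change, the level and the medium; no energy, length or bond order of the calculation was in view. The reactant, `CC(C)O[C:7]1=[CH:5][CH2:4][S:8](=O)(=O)[CH2:2]1`, is a five-membered ring of four carbons and one sulfur atom, and the sulfur bears two oxygens. The products are `[CH2:4]=[CH:5][C:7](=[CH2:2])OC(C)C` and `O=[S:8]=O`. The ring double bond joins C7 to C5, and C7 bears the isopropoxy group. S8 is bonded to C2 and C4. On the way to the products, C2-S8 and C4-S8 break, C4-C5 and C7-C2 rise to double bonds, and C5-C7 drops to a single bond.

The forecaster reasoned that the ring would lose sulfur dioxide in one concerted motion. Both carbon-sulfur bonds should stretch beyond their reactant lengths. The forecaster expected the isopropoxy oxygen to donate into the growing pi system as C7-C2 gained double-bond character. That donation should be felt most on the side nearer the oxygen, so C2-S8 was expected to be more advanced in breaking than C4-S8. The isopropoxy group should also stabilise the transition state, which should lower the barrier. The forecaster judged that the transition state would be central because the diene would be only partly developed.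

The calculation locates a saddle point with a single imaginary frequency of 284i cm-1. Turning to energies, barriers are counted from the minimum at the reactant end of the path; unless something else is named they are given in free energy (harmonic, 1 M), in the gas phase, at ωB97M-V/def2-TZVP//B3LYP-D3(BJ)/def2-SVP. For this step the calculation gives a 29.0 kcal/mol barrier in free energy (harmonic, 1 M) above the minimum at the reactant end of the path at ωB97M-V/def2-TZVP//B3LYP-D3(BJ)/def2-SVP in the gas phase. The blind forecast of 34.0 kcal/mol for the barrier in free energy (harmonic, 1 M) above the minimum at the reactant end of the path at ωB97M-V/def2-TZVP//B3LYP-D3(BJ)/def2-SVP in the gas phase lies 5.0 kcal/mol over the calculated value. The fragmentation as a whole carries a 6.3 kcal/mol reaction energy in free energy (harmonic, 1 M) between the minima at the two ends of the path at ωB97M-V/def2-TZVP//B3LYP-D3(BJ)/def2-SVP in the gas phase.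

The two carbon-sulfur bonds begin with C4-S8 at 1.84 Å at the reactant end of the path and C2-S8 at 1.83 Å. Next comes C4-S8 at 2.39 Å at the transition state. The forecast of 2.35 Å for C4-S8 is 0.04 Å shorter than the calculated value and counts as a hit. On the other side of the sulfur atom stands C2-S8 at 2.05 Å. The forecast of 2.55 Å for C2-S8 is 0.50 Å longer than the calculated value.

For the electronic change, the bond orders are of Wiberg's kind, in the IAO basis and the charges are IAO charges, at B3LYP-D3(BJ)/def2-SVP. The sulfur atom runs from a charge of 1.92 e on S8 at the reactant end of the path to a charge of 1.55 e on S8 at the transition state. One of its carbon neighbours shows a charge of -0.43 e on C4 at the reactant end of the path and then a charge of -0.29 e on C4 at the transition state. The other shows a charge of -0.47 e on C2 at the reactant end of the path and then a charge of -0.43 e on C2 at the transition state.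

The bonds to sulfur stand as C4-S8 with a bond order of 0.32 and C2-S8 with a bond order of 0.53. In the carbon chain the calculation has C4-C5 with a bond order of 1.41, C7-C2 with a bond order of 1.18 and C5-C7 with a bond order of 1.43. Along the path the bonds change in one stage. C4-S8 has covered 58% of the way to its product bond order at the transition state, while C2-S8 has covered 33% of the way to its product bond order. The forecast that C2-S8 would be more advanced in breaking than C4-S8 does not hold. Of the stretching of the two breaking bonds in the imaginary mode, C4-S8 makes up 71%. The two breaking bonds have made 45% of their change in bond order on average at the transition state, with a synchronicity of 0.73 at the transition state. The blind forecast that the transition state would be central holds: this is a central transition state.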